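In this case the forecaster could see the drawn structures, the bonds that change, the level of theory and the medium. It could see no number of the calculation: no energy, no length and no bond order. A reader of this discussion starts from the same place, and so the drawing comes first. The step as drawn is `C[CH2:6][OH:8].Brc1ccc(C[CH:9]=[O:5])cc1>>C[CH:6]=[O:8].Brc1ccc(C[CH2:9][OH:5])cc1`. As drawn, from left to right, this step is an uncatalysed transfer of two hydrogens from an alcohol to a carbonyl group. Partner A is `C[CH2:6][OH:8]`, which bears C6, H6, H8 and O8, and partner B is `[O:5]=[CH:9]Cc1ccc(Br)cc1`, which bears O5 and C9.

The drawing can be read atom by atom. C6 bears H6, O8 bears H8, and C9 is double-bonded to O5. The bromine-bearing benzene ring stands one methylene group away from C9. On going from left to right, H6-C9 and H8-O5 form, and H6-C6 and O8-H8 break. C6-O8 rises to a double bond and C9-O5 drops to a single bond. The drawing shows nothing of what these changes cost, or of how the atoms stand at the saddle point.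

The forecaster reasoned from these structures alone. It reasoned that the step would exchange one alcohol and one carbonyl compound for another, so neither side should be strongly favoured. It expected the step to lie close to thermoneutral. The forecaster argued that the carbonyl group would stay weakly activated with no metal or acid present. The forecaster thought the strength of the carbon-hydrogen bond would make the transfer costly. It assumed that little charge separation would be available to stabilize the moving hydrogen. The forecaster concluded that the transition state should be central, with no large driving force to shift it toward either end. It pictured H6 shared between C6 and C9, and it pictured H8 shared between O8 and O5.

The calculation now takes over, and its energies need a convention. Throughout, energies are given in electronic energy at ωB97M-V/def2-TZVP//B3LYP-D3(BJ)/def2-SVP in the gas phase and a barrier is counted from the complex of the two partners, unless something else is named. The path has a single stage. Between its two ends the calculation places a -0.7 kcal/mol reaction energy at ωB97M-V/def2-TZVP//B3LYP-D3(BJ)/def2-SVP in the gas phase, in electronic energy, between the minima at the two ends of the path.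

Reaching the saddle point has a price in distortion, and the partners also act on one another there. The electronic distortion energy of partner A at B3LYP-D3(BJ)/def2-SVP in the gas phase, 45.9 kcal/mol, is larger than that of partner B, 15.4 kcal/mol. Against these stands an electronic interaction energy of -43.2 kcal/mol between the two distorted partners at the transition state at B3LYP-D3(BJ)/def2-SVP in the gas phase. Two barriers come out of the calculation. One is a barrier of 18.2 kcal/mol at B3LYP-D3(BJ)/def2-SVP in the gas phase, in electronic energy, above the separated molecules. The other is a barrier of 34.8 kcal/mol at ωB97M-V/def2-TZVP//B3LYP-D3(BJ)/def2-SVP in the gas phase, in electronic energy, above the complex of the two partners. The blind forecast of 34.0 kcal/mol for the barrier in electronic energy above the complex of the two partners at ωB97M-V/def2-TZVP//B3LYP-D3(BJ)/def2-SVP in the gas phase came out 0.8 kcal/mol too low, which counts as a hit.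

The geometry comes next, beginning with the bonds that form. With H6-C9 measuring 1.11 Å at the product end of the path as the reference, the optimised structure has H6-C9 measuring 1.33 Å at the transition state. The forecast of 1.40 Å for H6-C9 came out 0.07 Å too long, which counts as a hit. For the other forming bond, the reference is H8-O5 measuring 0.98 Å at the product end of the path, and the computed geometry has H8-O5 measuring 1.21 Å at the transition state. The forecast of 1.20 Å for H8-O5 came out 0.01 Å too short, which counts as a hit.

The bonds that break begin as H6-C6 measuring 1.11 Å at the reactant end of the path and O8-H8 measuring 0.97 Å. The computed saddle point carries H6-C6 measuring 1.35 Å at the transition state and O8-H8 measuring 1.18 Å.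

Lengths alone leave open how far each bond has come, and a second convention is needed to ask that. Here, the bond orders are of Wiberg's kind, in the IAO basis and the charges are IAO charges, at B3LYP-D3(BJ)/def2-SVP. The forming bonds stand at a bond order of 0.47 for H6-C9 at the transition state and a bond order of 0.42 for H8-O5. The bond order of H6-C6 at the transition state, 0.45, and that of O8-H8, 0.45, are about the same. The two carbon-oxygen bonds stand at a bond order of 1.31 for C6-O8 at the transition state and a bond order of 1.32 for C9-O5. Measured against both ends of the path, H6-C9 has made 50% of its change in bond order, and H8-O5 has made 48% of its change in bond order. On the breaking side, H6-C6 has made 52% of its change in bond order, and O8-H8 has made 48% of its change in bond order. Over the whole set, the four forming and breaking bonds have made 50% of their change in bond order on average, with a synchronicity of 0.98 at the transition state. The blind forecast that the transition state would be central holds: the saddle point is central.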